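Which groups sit at the reacting atoms? In `Br[C:9]([CH:7]=[CH2:6])=[CH2:8].C/[N:1]=[CH:2]/c1ccncc1>>C[N:1]1[CH2:8][C:9](Br)=[CH:7][CH2:6][C@H:2]1c1ccncc1`, N1 carries a methyl group and C2 carries the pyridine ring, while the bromine sits on C9, between C8 and C7. The end carbons C6 and C8 carry hydrogens alone.

As drawn, from left to right, this step is a hetero-Diels-Alder reaction of a diene with a heterodienophile.

What has to change? Two bonds form, C6-C2 and C8-N1. C2-N1, C6-C7 and C9-C8 each drop to a single bond, and C7-C9 rises to a double bond. The product has a six-membered ring of N1, C2, C6, C7, C9 and C8, with the bromine still on C9.

How hard should this be? The forecaster reasoned that the imine would be a sluggish partner. It expected the nitrogen lone pair and the pyridine ring to lower the imine's empty orbital only slightly, but was mistaken to credit the lone pair, since nitrogen lowers that orbital through its electronegativity. It also thought the bromine would withdraw electrons from the diene. The forecaster concluded that the barrier would stand above that of a simple hydrocarbon case.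

How much energy should the step release? The forecaster reasoned that two new sigma bonds for two pi bonds would release a clear amount. It expected less release than in an all-carbon case, with a strong carbon-nitrogen double bond to give up.

How high is the saddle point? Unless the sentence names something else, read every energy as electronic energy at ωB97M-V/def2-TZVP on geometries from B3LYP-D3(BJ)/def2-SVP in the gas phase and every barrier as measured from the separated molecules. The calculation arrives at a barrier of 21.4 kcal/mol at ωB97M-V/def2-TZVP//B3LYP-D3(BJ)/def2-SVP in the gas phase, in electronic energy, above the separated molecules. The blind forecast of 31.0 kcal/mol for the barrier in electronic energy above the separated molecules at ωB97M-V/def2-TZVP//B3LYP-D3(BJ)/def2-SVP in the gas phase lies 9.6 kcal/mol over the calculated value.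

What does that figure become in other kinds of energy? Next in line is a barrier of 23.2 kcal/mol at ωB97M-V/def2-TZVP//B3LYP-D3(BJ)/def2-SVP in the gas phase, in electronic energy with zero-point energy, above the separated molecules. The enthalpy of activation is the heat content of the saddle point minus that of the starting point, with vibrational and thermal energy included. For this quantity the calculation has a barrier of 22.6 kcal/mol at ωB97M-V/def2-TZVP//B3LYP-D3(BJ)/def2-SVP in the gas phase, in enthalpy, above the separated molecules. The step to free energy brings a barrier of 36.7 kcal/mol at ωB97M-V/def2-TZVP//B3LYP-D3(BJ)/def2-SVP in the gas phase, in free energy (harmonic, 1 atm), above the separated molecules. Another treatment of the low modes gives a barrier of 37.5 kcal/mol at ωB97M-V/def2-TZVP//B3LYP-D3(BJ)/def2-SVP in the gas phase, in free energy (low modes after Grimme, 1 atm), above the separated molecules. A change of standard state brings a barrier of 34.8 kcal/mol at ωB97M-V/def2-TZVP//B3LYP-D3(BJ)/def2-SVP in the gas phase, in free energy (harmonic, 1 M), above the separated molecules. With both changes at once the figure is a barrier of 35.6 kcal/mol at ωB97M-V/def2-TZVP//B3LYP-D3(BJ)/def2-SVP in the gas phase, in free energy (low modes after Grimme, 1 M), above the separated molecules.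

From where is the climb counted? A second zero gives a barrier of 24.0 kcal/mol at ωB97M-V/def2-TZVP//B3LYP-D3(BJ)/def2-SVP in the gas phase, in electronic energy, above the complex of the two partners. In free energy the same zero yields a barrier of 29.1 kcal/mol at ωB97M-V/def2-TZVP//B3LYP-D3(BJ)/def2-SVP in the gas phase, in free energy (harmonic, 1 M), above the complex of the two partners.

Where does the step lead? The path has a -25.9 kcal/mol reaction energy at ωB97M-V/def2-TZVP//B3LYP-D3(BJ)/def2-SVP in the gas phase, in electronic energy, between the minima at the two ends of the path. The geometry level shows a -23.9 kcal/mol reaction energy at B3LYP-D3(BJ)/def2-SVP in the gas phase, in electronic energy, between the minima at the two ends of the path. The two sides have a -33.8 kcal/mol reaction energy at ωB97M-V/def2-TZVP//B3LYP-D3(BJ)/def2-SVP in the gas phase, in electronic energy, between the separate, relaxed molecules of the two sides. The blind forecast of -28.0 kcal/mol for the reaction energy in electronic energy between the separate, relaxed molecules of the two sides at ωB97M-V/def2-TZVP//B3LYP-D3(BJ)/def2-SVP in the gas phase lies 5.8 kcal/mol over the calculated value.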